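`CC[C:1]#[N+:9][CH2-:6].[CH:3]#[CH:5]`

I make molecules for a living, so I read the drawing before any computed number. C1 carries an ethyl group and is triple-bonded to N9. N9 bears the positive charge and holds C6, a methylene end with the negative charge and two hydrogens. The other partner is the plainest alkyne there is: C3 and C5 each carry one hydrogen and nothing else. Written out, the step is `CC[C:1]#[N+:9][CH2-:6].[CH:3]#[CH:5]>>CC[C:1]1=[N:9][CH2:6][CH:5]=[CH:3]1`. As drawn, from left to right, this step is a 1,3-dipolar cycloaddition of a nitrile ylide to an alkyne.

Reading across the arrow, two bonds form, C1-C3 and C6-C5. C1 and C6 are the two outer atoms of the chain through N9, and each picks up one alkyne carbon. The drawn product has a five-membered ring and no formal charges. The ethyl group stays on C1, and C6 keeps both of its hydrogens as the ring methylene between N9 and C5. C3-C5 and C1-N9 are each drawn triple on the left and double on the right. C6-N9 is drawn single on both sides.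

To read the numbers on this step, two conventions are needed. Unless the sentence names something else, read every energy as electronic energy at B3LYP-D3(BJ)/def2-SVP in the gas phase and every barrier as measured from the complex of the two partners. In the same way, the bond orders are of Wiberg's kind, in the IAO basis.

The atoms to watch are C1 with C3, and C6 with C5: 28% into the stretch of the path in which the bonds change, the electronic energy at B3LYP-D3(BJ)/def2-SVP in the gas phase stands at 9.1 kcal/mol above the complex of the two partners; C1-C3 is 2.46 Å long (bond order 0.21), C6-C5 is 2.52 Å long (0.20). Where does the transition state lie? 28% of the stretch of the path in which the bonds change lies before the transition state. At the transition state the two forming bonds stand, on average, at 19% of their change in bond order; under 40% counts as early and over 60% as late, so it is early; the per cent of the stretch measures something else, the place on the way. How high is the climb? It comes out as a 9.1 kcal/mol barrier at B3LYP-D3(BJ)/def2-SVP in the gas phase, in electronic energy, above the complex of the two partners. Beside it stands a 10.6 kcal/mol barrier at ωB97M-V/def2-TZVP//B3LYP-D3(BJ)/def2-SVP in the gas phase, in electronic energy, above the complex of the two partners.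

Along the path the bonds change in one stage. Now the same pairs of atoms once more, C1 with C3 and C6 with C5: 100% into the stretch of the path in which the bonds change, the electronic energy at B3LYP-D3(BJ)/def2-SVP in the gas phase stands at 75.4 kcal/mol below the complex of the two partners; C1-C3 is 1.67 Å long (bond order 1.00), C6-C5 is 1.54 Å long (1.01). From the point at 100% of that stretch the energy has 15.4 kcal/mol yet to fall to the minimum at the product end of the path. The calculation gives a -90.8 kcal/mol reaction energy at B3LYP-D3(BJ)/def2-SVP in the gas phase, in electronic energy, between the minima at the two ends of the path.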